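The bonds to make and break can be read straight off `C1CC1/[N:1]=[CH:4]/[CH:2]=[N+:8]=[N-:5]>>C1CC1[n:1]1[n:5][n:8][cH:2][cH:4]1`. One bond is new: N1-N5 forms, joining the imine nitrogen that carries the cyclopropyl group to the terminal nitrogen of the diazo unit. No bond has to break outright. Existing bonds change instead: N1-C4 and C2-N8 drop to single bonds in the product's Kekulé form, C4-C2 gains double-bond character, and N8-N5, though still double in that form, drops in bond order as it becomes part of an aromatic ring. As drawn, the open chain runs from N1 through C4 and C2 to N8 and N5, with a formal positive charge on N8 and a formal negative charge on N5. Once N5 is bonded to N1, these atoms make up a five-membered ring, with hydrogens on C2 and C4 and the cyclopropyl group on N1. The step drawn here, read from left to right, is a ring closure of an alpha-diazoimine to a 1,2,3-triazole.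

How high is the saddle point between these two structures? How much does that height depend on the level of theory? And how does the energy of the whole change differ from level to level?

The saddle point and the minima on both sides were optimised at B3LYP-D3(BJ)/def2-SVP in the gas phase. Every other level here is a single point on those same geometries, so the structures stay put and only the energy method changes. For what comes next, unless something else is named, an energy here is an electronic energy at B3LYP-D3(BJ)/def2-SVP in the gas phase, and a barrier is counted from the reactant at its lowest located minimum.

Take the shifts in the barrier first, one method after another. The opening case keeps the method and swaps the basis set. Set against B3LYP-D3(BJ)/def2-SVP, B3LYP-D3(BJ)/6-31G(d)//B3LYP-D3(BJ)/def2-SVP moves the barrier, counted from the reactant at its lowest located minimum, by 0.4 kcal/mol, which counts as about the same, both in electronic energy in the gas phase. Next comes a different method, on two basis sets. Set against B3LYP-D3(BJ)/def2-SVP, M06-2X/6-311+G(d,p)//B3LYP-D3(BJ)/def2-SVP raises the barrier, counted from the reactant at its lowest located minimum, by 3.8 kcal/mol, both in electronic energy in the gas phase. With the second basis set, set against B3LYP-D3(BJ)/def2-SVP, M06-2X/6-31G(d)//B3LYP-D3(BJ)/def2-SVP raises the barrier, counted from the reactant at its lowest located minimum, by 3.1 kcal/mol, both in electronic energy in the gas phase. Two further methods share one basis set. Set against B3LYP-D3(BJ)/def2-SVP, ωB97M-V/def2-TZVP//B3LYP-D3(BJ)/def2-SVP raises the barrier, counted from the reactant at its lowest located minimum, by 1.9 kcal/mol, both in electronic energy in the gas phase. For the other of the pair, set against B3LYP-D3(BJ)/def2-SVP, ωB97X-D/def2-TZVP//B3LYP-D3(BJ)/def2-SVP raises the barrier, counted from the reactant at its lowest located minimum, by 2.7 kcal/mol, both in electronic energy in the gas phase.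

With the shifts in hand, the height of the saddle point itself can be stated for all six levels. Keeping the structures of the saddle point and of the minima on both sides as B3LYP-D3(BJ)/def2-SVP gave them, the barrier in electronic energy above the reactant at its lowest located minimum in the gas phase is 8.3 kcal/mol at B3LYP-D3(BJ)/def2-SVP, 7.9 kcal/mol at B3LYP-D3(BJ)/6-31G(d), 12.1 kcal/mol at M06-2X/6-311+G(d,p), 11.4 kcal/mol at M06-2X/6-31G(d), 10.2 kcal/mol at ωB97M-V/def2-TZVP and 11.0 kcal/mol at ωB97X-D/def2-TZVP.

Now the reaction energies, for the same six levels in the same order. Between the open chain and the triazole ring, the calculation has a reaction energy in electronic energy between the separate, relaxed molecules of the two sides at B3LYP-D3(BJ)/def2-SVP in the gas phase that comes to -19.2 kcal/mol, and beside it a reaction energy in electronic energy between the separate, relaxed molecules of the two sides at B3LYP-D3(BJ)/6-31G(d)//B3LYP-D3(BJ)/def2-SVP in the gas phase that comes to -20.2 kcal/mol. The same pair of structures carries a reaction energy in electronic energy between the separate, relaxed molecules of the two sides at M06-2X/6-311+G(d,p)//B3LYP-D3(BJ)/def2-SVP in the gas phase that comes to -22.4 kcal/mol, and also a reaction energy in electronic energy between the separate, relaxed molecules of the two sides at M06-2X/6-31G(d)//B3LYP-D3(BJ)/def2-SVP in the gas phase that comes to -25.0 kcal/mol. The last two entries for the ring closure are a reaction energy in electronic energy between the separate, relaxed molecules of the two sides at ωB97M-V/def2-TZVP//B3LYP-D3(BJ)/def2-SVP in the gas phase that comes to -24.0 kcal/mol and a reaction energy in electronic energy between the separate, relaxed molecules of the two sides at ωB97X-D/def2-TZVP//B3LYP-D3(BJ)/def2-SVP in the gas phase that comes to -22.9 kcal/mol.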